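`CO[C:7](C)=[C:1]=O.Fc1cc(F)cc([CH:3]=[O:4])c1>>CO[C@:7]1(C)[C:1](=O)[O:4][C@H:3]1c1cc(F)cc(F)c1`

`CO[C:7](C)=[C:1]=O.COC(OC)[CH:3]=[O:4]>>COC(OC)[C@@H:3]1[C@@:7](C)(OC)[C:1](=O)[O:4]1`

As drawn, from left to right, either reaction is a [2+2] cycloaddition of a ketene with a carbonyl compound to a beta-lactone.

Same in both: the ketene, the aldehyde function and the bond changes. The ketene carries a methoxy group and a methyl group on C7. C7 is double-bonded to C1, the central carbon, and C1 holds a double bond to the terminal oxygen. The partner in each member is an aldehyde, with C3 double-bonded to O4 and carrying one hydrogen.

Bonds, once for both reactions: C7-C3 forms and C1-O4 forms. No bond breaks as drawn. C7-C1 drops to a single bond, and C3-O4 drops to a single bond. The terminal oxygen stays on C1 as a carbonyl oxygen.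

What differs is one group, and it sits on C3, an atom that gains a bond in the reaction. In the 3,5-difluorophenyl member, that group is a benzene ring joined to C3 through one ring carbon, with two fluorines on the ring, each meta to that carbon. In the dimethoxymethyl member, it is a single carbon joined to C3, bearing one hydrogen and two methoxy groups.

Each product is a beta-lactone, a four-membered ring of three carbons and one oxygen. Going round the ring: C7, C1, O4, C3, back to C7. C7 keeps its methoxy and methyl groups, C1 is the carbonyl carbon, and C3 keeps its hydrogen and the varied group. C7 and C3 are stereocentres, and each product is drawn as one stereoisomer.

No structure is optimised anew for the other kind of energy: geometries and harmonic frequencies are those of B3LYP-D3(BJ)/def2-SVP; the level B3LYP-D3(BJ)/def2-SVP and the gas phase hold for every barrier here; for either member a barrier is the height above the separated molecules; two barriers that lie 1.0 kcal/mol or less apart count as too close to call; the free energies are for 298.15 K, each molecule taken as an ideal gas at 1 atm; two freely moving molecules have become one body at the saddle point, which trades translation and rotation for vibration, and the free energy counts this trade where the electronic energy does not.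

In electronic energy the barrier is 8.7 kcal/mol for the 3,5-difluorophenyl member and 10.2 kcal/mol for the dimethoxymethyl member; the 3,5-difluorophenyl member's is the lower by 1.5 kcal/mol.

The 3,5-difluorophenyl member comes to a barrier of 22.9 kcal/mol in free energy, the dimethoxymethyl member to one of 25.5 kcal/mol: the two lie 2.6 kcal/mol apart, and the 3,5-difluorophenyl member has the lower barrier.

The barriers move by +14.2 kcal/mol for the 3,5-difluorophenyl member and by +15.3 kcal/mol for the dimethoxymethyl member between electronic energy and free energy; the gap, the dimethoxymethyl member's barrier less the 3,5-difluorophenyl member's, goes from +1.5 kcal/mol to +2.6 kcal/mol: a move of 1.1 kcal/mol.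

For the 461 pairs counted in this class, which 357 reactions make up, a gap moves by 0.3 kcal/mol in the median where a barrier moves by 14.1 kcal/mol (sizes alone), and by 0.8 kcal/mol or less in eight pairs of ten; 338 of the pairs have a gap that is called in electronic energy: in free energy the order is kept in 325 of these, turned round in none and too close to call in 13; the count holds this pair too.

When a further pair of the class is taken up, carry the gap over from electronic energy to free energy unchanged and allow 0.8 kcal/mol, which covers eight cases of ten; a barrier by itself moves by 14.1 kcal/mol in the median, at least twice as far as a gap (0.3 kcal/mol); these numbers leave aside how near the harmonic treatment comes to the truth.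

This pair's gap moves by 1.1 kcal/mol, beyond the 0.8 kcal/mol that eight of ten keep; the order of the two holds, with the 3,5-difluorophenyl member the lower in electronic energy as in free energy.

How often such an estimate holds was counted on some computed cases of the class; for further cases it may hold less often.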